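When an allyl group passes from boron to carbon, does the new carbon-carbon bond run ahead of the loss of the old bond to boron, or do the two keep pace? The step as drawn is `N#CC[N+:2]([B-:7](Cl)(Cl)[CH2:8][CH:9]=[CH2:1])=[CH2:4]>>N#CC[N:2]([B:7](Cl)Cl)[CH2:4][CH2:1][CH:9]=[CH2:8]`. The step drawn here, read from left to right, is a transfer of the allyl group from boron to the imine carbon within the adduct of an allylborane with an imine, over a ring of six, giving an aminoborane.

In the reactant, B7 carries two chlorine atoms and the allyl chain through C8, and it is joined to N2. N2 bears the cyanomethyl group and a double bond to the methylene carbon C4. Formally, N2 is positive and B7 negative; the drawn product has no formal charges. The terminal alkene carbon of the allyl chain is C1. C1-C4 forms and C8-B7 breaks. Within the chain, C1-C9 drops to a single bond and C9-C8 rises to a double bond, while N2-C4 also drops to a single bond. The link from C1 to C4 closes a path through N2, B7, C8 and C9, so the atoms that react stand in a ring of six. How far has each bond come at the transition state, where does that point lie between the two ends, and how high is the climb?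

The optimised saddle point, with a single imaginary frequency of 241i cm-1, has its six ring atoms in a chair and shows 2.13 Å for C1-C4 and 1.74 Å for C8-B7 at the transition state. For comparison, the ends of the path have C8-B7 at 1.64 Å at the reactant end of the path and C1-C4 at 1.54 Å at the product end of the path. Charges are IAO charges and bond orders are Wiberg bond orders in the IAO basis, at B3LYP-D3(BJ)/def2-SVP. The saddle point has C1-C4 with a bond order of 0.41 at the transition state and C8-B7 with a bond order of 0.71. C1-C4 stands at 36% of its change in bond order, and C8-B7 stands at 18% of its change in bond order. Along the path C8-B7 lags behind C1-C4. Which bond carries the motion across the saddle point? Of the stretching of the two forming and breaking bonds in the imaginary mode, C1-C4 makes up 91%.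

What of the remaining bonds in the ring? The allyl chain has C9-C8 with a bond order of 1.23 at the transition state and C1-C9 with a bond order of 1.51. On the nitrogen side stand N2-C4 with a bond order of 1.41 and B7-N2 with a bond order of 0.88.

Where does the transition state lie between the two ends? The saddle point is early, and the two forming and breaking bonds have made 27% of their change in bond order on average at the transition state. Does any intermediate interrupt the path? Along the path the bonds change in one stage, with a synchronicity of 0.67 at the transition state.

The energies come next. The level is PBE0-D3(BJ)/def2-TZVP//B3LYP-D3(BJ)/def2-SVP in the gas phase, the energies are given in free energy (harmonic, 1 atm) and a barrier is counted from the minimum at the reactant end of the path, unless something else is named. How high is the climb? The calculation gives a 2.8 kcal/mol barrier at PBE0-D3(BJ)/def2-TZVP//B3LYP-D3(BJ)/def2-SVP in the gas phase, in free energy (harmonic, 1 atm), above the minimum at the reactant end of the path. Where does the step end? The aminoborane `C=CCCN(CC#N)B(Cl)Cl` closes it, with a reaction energy of -24.2 kcal/mol at PBE0-D3(BJ)/def2-TZVP//B3LYP-D3(BJ)/def2-SVP in the gas phase, in free energy (harmonic, 1 atm), between the minima at the two ends of the path.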